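The bonds to be made and broken stand in `CO[C@@H]1[C@@H](C#N)[C@@H:5]2[CH:3]=[CH:4][C@H:8]1[C:1](=O)[O:7]2>>O=[C:1]=[O:7].CO[C@@H]1[C@@H](C#N)[CH:5]=[CH:3][CH:4]=[CH:8]1`: C8-C1 and C5-O7 break, and none forms between atoms that are apart in the reactant. The reactant holds a six-membered ring of carbon atoms with one carbon-carbon double bond. Within that ring, C3 and C4 are the doubly bonded pair, C5 is joined to C3, and C8 is joined to C4; each of these four atoms bears one hydrogen. An ester link spans the ring: C8 carries the carbonyl carbon C1, C1 carries O7, and O7 is joined to C5. The saturated ring carbon next to C5 bears a cyano group, and the saturated ring carbon next to C8 bears a methoxy group. C1 departs with O7 and its carbonyl oxygen as carbon dioxide, in which O7-C1 rises to a double bond. In the remaining six-membered ring, C8-C4 and C3-C5 each rise to a double bond and C4-C3 drops to a single bond. C5 and C8 now bear only their hydrogen and their two ring neighbours.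

Of this reaction's class 34 reactions are computed by us and summarised on a card (the numbers of one class's reactions, counted together); each is, as drawn, a retro-Diels-Alder loss of carbon dioxide from the bicyclic adduct of a 2-pyrone and an alkene; all of them start from the adduct of 2-pyrone and an (E)-1,2-disubstituted alkene. Energies are electronic energies at ωB97M-V/def2-TZVP//B3LYP-D3(BJ)/def2-SVP in the gas phase; a barrier counts from the minimum at the reactant end of the path. From 38.1 kcal/mol to 40.4 kcal/mol run the middle eight tenths of the card's barriers; the median of all is 39.5 kcal/mol. With each member left out in turn, the median of the others misses its barrier by 0.8 kcal/mol on the mean and comes within two kcal/mol for 94% of them. For this reaction the estimate, the median of the other members, is 39.4 kcal/mol. 40.0 kcal/mol is the barrier from this reaction's own calculation. Held against the range that eight in ten of the card's barriers fill, this barrier lies inside it. At 0.6 kcal/mol too low, the estimate's miss is smaller than the card's mean error of 0.8 kcal/mol. At the saddle point, in eight of ten of the card's reactions C8-C1 measures between 1.77 Å and 1.81 Å; the card's estimate is 1.78 Å, the calculated length 1.80 Å; in eight of ten of the card's reactions C5-O7 measures between 2.15 Å and 2.21 Å; the card's estimate is 2.18 Å, the calculated length 2.17 Å.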